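The forecaster saw the two structures, the bonds that change, the level and the medium. It saw no number of the calculation: no energy, no length and no charge, only the drawing. The step as drawn is `CN(C)C(=O)[CH:1]=[N+:6]=[N-:8].c1cc(C[C:4]#[CH:5])co1>>CN(C)C(=O)[C@@H:1]1[N:6]=[N:8][CH:5]=[C:4]1Cc1ccoc1`.

As drawn, from left to right, this step is a 1,3-dipolar cycloaddition of a diazo compound to an alkyne.

Partner A is `CN(C)C(=O)[CH:1]=[N+:6]=[N-:8]`, which bears C1, N6 and N8, and partner B is `[CH:5]#[C:4]Cc1ccoc1`, which bears C4 and C5. C1 carries the dimethylamide group and one hydrogen, and N8 is the terminal nitrogen of the chain C1, N6, N8. In partner B the triple bond joins C4 and C5. C5 is the terminal carbon with its hydrogen, and C4 bears a methylene group linked to a furan ring. Two bonds form, C1-C4 and N8-C5, and they close a five-membered ring that holds C1, N6, N8, C5 and C4. C1-N6 drops to a single bond and C4-C5 to a double bond in the drawn product, and the furan ring and the dimethylamide group stay as they are.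

The forecaster reasoned that the dimethylamide group should pull electron density out of partner A. It thought that the furylmethyl chain would be a weak donor and that partner B would stay roughly neutral. The forecaster expected C1-C4 to be the more advanced of the two partial bonds at the transition state because partner A was activated and partner B was not. N8-C5 was expected to be noticeably longer than C1-C4 there. The forecaster reasoned that the partners would lack strong polarity matching and that this pair should react at no great speed from their complex. The forecaster expected the partial bonds to stay short of their product values and the reaction to release energy. From these two points it concluded that the transition state would be central.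

Now to the structures along the path. The path runs in one stage, and the calculation places at its saddle point a single imaginary frequency of 486i cm-1. Of the stretching of the two forming bonds in the imaginary mode, C1-C4 makes up 59%.

The optimised structures have a C1-C4 distance of 1.50 Å at the product end of the path and a C1-C4 distance of 2.23 Å at the transition state. The forecast of 2.22 Å for C1-C4 came out 0.01 Å too short, which counts as a hit.

On the other new bond, the calculation locates an N8-C5 distance of 1.42 Å at the product end of the path and an N8-C5 distance of 2.27 Å at the transition state. The forecast of 2.50 Å for N8-C5 came out 0.23 Å too long.

For the progress of the bonds, the bond orders are of Wiberg's kind, in the IAO basis and the charges are IAO charges, at B3LYP-D3(BJ)/def2-SVP. The bond order of C1-C4 at the transition state, 0.31, and that of N8-C5, 0.29, are about the same. Among the remaining reacting atoms the calculation shows C1-N6 with a bond order of 1.27 at the transition state, C4-C5 with a bond order of 2.54 and N6-N8 with a bond order of 2.28. C1-C4 has made 31% of its change in bond order, and N8-C5 has made 25% of its change in bond order. The two forming bonds have made 28% of their change in bond order on average. The blind forecast that the transition state would be central does not hold: this is an early transition state.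

The charges on the carbon ends of the two partners can be read along the same stretch of path. Partner A carries a charge of -0.28 e on C1 at the reactant end of the path and a charge of -0.18 e on C1 at the transition state. Partner B carries a charge of -0.25 e on C5 at the reactant end of the path and a charge of -0.26 e on C5 at the transition state.

The energies come in now, and unless the sentence names something else, read every energy as electronic energy at B3LYP-D3(BJ)/def2-TZVP on geometries from B3LYP-D3(BJ)/def2-SVP in the gas phase and every barrier as measured from the complex of the two partners. The first question is what each partner pays to take up its shape at the saddle point. The electronic distortion energy of partner B at B3LYP-D3(BJ)/def2-SVP in the gas phase, 10.9 kcal/mol, is smaller than that of partner A, 22.9 kcal/mol. Against these costs stands an electronic interaction energy of -22.9 kcal/mol between the two distorted partners at the transition state at B3LYP-D3(BJ)/def2-SVP in the gas phase.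

A continuum around the molecules is a further question. The barrier, counted from the separated molecules, rises by 4.0 kcal/mol on the way from the gas phase into the SMD (solvation model based on density) continuum model of acetonitrile, at B3LYP-D3(BJ)/def2-SVP, in electronic energy. The barrier, counted from the separated molecules, rises by 2.2 kcal/mol on the way from the gas phase into the SMD (solvation model based on density) continuum model of toluene, at B3LYP-D3(BJ)/def2-SVP, in electronic energy.

For the step as a whole, the calculation has a -39.6 kcal/mol reaction energy in electronic energy between the minima at the two ends of the path at B3LYP-D3(BJ)/def2-TZVP//B3LYP-D3(BJ)/def2-SVP in the gas phase.

That leaves the height of the barrier itself. With the saddle point and the minima on both sides kept as optimised at B3LYP-D3(BJ)/def2-SVP, the barrier in electronic energy above the complex of the two partners in the gas phase comes to 20.1 kcal/mol at B3LYP-D3(BJ)/def2-SVP, 21.7 kcal/mol at B3LYP/6-31G(d), 23.5 kcal/mol at M06-2X/6-311+G(d,p), 25.0 kcal/mol at M06-2X/def2-TZVP and 22.2 kcal/mol at B3LYP-D3(BJ)/def2-TZVP. The blind forecast of 18.0 kcal/mol for the barrier in electronic energy above the complex of the two partners at B3LYP-D3(BJ)/def2-TZVP//B3LYP-D3(BJ)/def2-SVP in the gas phase came out 4.2 kcal/mol too low. With the geometries unchanged, a better level, ωB97M-V/def2-TZVP, gives this step a reaction energy of -47.5 kcal/mol.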